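A: Start with the drawing: `COC(OC)[C@:4]1([O:8][C:5](SC)=[S:3])CC[CH2:9]1>>COC(OC)[C:4]1=[CH:9]CC1.CS[C:5](=[O:8])[SH:3]`. The dimethoxymethyl group sits on C4, and C4 also carries O8. O8 leads on to C5, which bears S3 and a methylsulfanyl group. C9, the ring neighbour of C4, holds H9.

B: And the other member?

A: It is `CS[C:5](=[S:3])[O:8][C@@:4]1(C2CCC2)CC[CH2:9]1`, with a cyclobutyl group on C4 and everything else drawn alike. The change sits directly on an atom that loses a bond.

B: Which bonds are involved?

A: C4-O8 breaks, H9-C9 breaks and H9-S3 forms. The reacting atoms form a ring of six atoms at the transition state.

B: What would one expect from the structures alone?

A: The forecaster reasoned that C4 would take on positive charge as C4-O8 breaks. It argued that the cyclobutyl group would release electrons weakly. The forecaster thought that the two oxygens of the dimethoxymethyl group would drain electron density from C4. The forecaster expected the cyclobutyl member to have the lower barrier, and it guessed a figure for the gap as well. The setting, unless another is named: electronic energy, ωB97M-V/def2-TZVP//B3LYP-D3(BJ)/def2-SVP, the gas phase, with a barrier measured from the reactant at its lowest located minimum. On the direction, the blind forecast that the cyclobutyl member would have the lower barrier holds: the barrier in electronic energy above the reactant at its lowest located minimum at ωB97M-V/def2-TZVP//B3LYP-D3(BJ)/def2-SVP in the gas phase for the dimethoxymethyl member, 41.6 kcal/mol, is higher than that for the cyclobutyl member, 37.5 kcal/mol. The blind forecast of 2.5 kcal/mol for the gap by which the cyclobutyl member would lie below the other, both barriers taken in electronic energy above the reactant at its lowest located minimum at ωB97M-V/def2-TZVP//B3LYP-D3(BJ)/def2-SVP in the gas phase, came out 1.6 kcal/mol too small, which counts as a hit.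

B: From one member to the other, what is the difference?

A: The barrier in electronic energy above the reactant at its lowest located minimum at ωB97M-V/def2-TZVP//B3LYP-D3(BJ)/def2-SVP in the gas phase of the cyclobutyl member lies 4.1 kcal/mol below that of the dimethoxymethyl member.

B: The group stands on C4. What about C4-O8 at the saddle points?

A: Charges are IAO charges and bond orders are Wiberg bond orders in the IAO basis, at B3LYP-D3(BJ)/def2-SVP. The transition state is central in both members. The calculation has C4-O8 measuring 2.21 Å at the transition state of the dimethoxymethyl member and C4-O8 measuring 2.24 Å at the transition state of the cyclobutyl member.

B: How does that bond stand against the hydrogen transfer?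

A: C4-O8 is further along than H9-S3 at the transition state of the dimethoxymethyl member, and at the transition state of the dimethoxymethyl member, H9-C9 is less advanced than C4-O8. At the transition state of the cyclobutyl member, H9-S3 is less advanced than C4-O8, and at the transition state of the cyclobutyl member, H9-C9 is less advanced than C4-O8. For the transferring hydrogen itself, H9-C9 and H9-S3 are about equally far along at the transition state of the cyclobutyl member.

B: And the breaking bond to hydrogen?

A: The optimised structures have H9-C9 measuring 1.23 Å at the transition state of the dimethoxymethyl member and H9-C9 measuring 1.20 Å at the transition state of the cyclobutyl member.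

B: What sits on the reacting atoms?

A: The charge on C4 at the transition state of the cyclobutyl member, 0.24 e, is more positive than that at the transition state of the dimethoxymethyl member, 0.20 e, and the charge on S3 at the transition state of the dimethoxymethyl member, -0.20 e, is more positive than that at the transition state of the cyclobutyl member, -0.23 e. The two members are about the same in the charge on H9, the charge on C9 and the charge on O8, all at the transition state.

B: Where does the step end?

A: The reaction energy in electronic energy between the separate, relaxed molecules of the two sides at ωB97M-V/def2-TZVP//B3LYP-D3(BJ)/def2-SVP in the gas phase for the dimethoxymethyl member, 17.9 kcal/mol, and that for the cyclobutyl member, 17.5 kcal/mol, are about the same.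

B: That leaves the forming bond.

A: H9-S3 at the transition state of the dimethoxymethyl member, 1.80 Å, is shorter than that bond at the transition state of the cyclobutyl member, 1.88 Å.

B: Does the H9-S3 distance at the transition state go along with the barrier here?

A: In this pair the lower barrier in electronic energy above the reactant at its lowest located minimum at ωB97M-V/def2-TZVP//B3LYP-D3(BJ)/def2-SVP in the gas phase goes with the longer H9-S3 distance at the transition state.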